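`C[CH2:3][CH:9]=O.NC(N)[NH2:5]`

Look first at what is drawn. On one side stands the aldehyde `C[CH2:3][CH:9]=O`: C9 is its carbonyl carbon, and C3 is the methylene carbon bonded to it. On the other side stands a nitrogen, N5, that carries the hydrogen H5. What differs between the two reactions? Only the group on N5. In one member it is the diaminomethyl group, in `NC(N)N`; in the other it is the hydroxy group, in `NO`.

Which bonds must change? You can read that from the reaction `C[CH2:3][CH:9]=O.NC(N)[NH2:5]>>NC(N)[NH:5][CH:9]=O.C[CH3:3]`. N5-C9 forms and H5-C3 forms; N5-H5 breaks and C3-C9 breaks. The reacting atoms form a ring of four atoms at the transition state. The changed group sits directly on N5, and N5 makes one bond and gives up another.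

What can be said from the structures alone? The forecaster reasoned that two things would set the barrier: the readiness of the nitrogen lone pair to engage the carbonyl and the ease with which N5-H5 gives up its proton. It reasoned that the diaminomethyl member would offer an ordinary lone pair and an N5-H5 bond of no special acidity. The forecaster expected the oxygen on N5 in the hydroxy member to sharpen the bite of the nitrogen and to free the proton more readily. It expected a lower barrier for the hydroxy member and guessed a size for the gap.

Barriers are counted from the complex of the two partners; unless something else is named they are given in electronic energy, in the gas phase, at ωB97M-V/def2-TZVP//B3LYP-D3(BJ)/def2-SVP. The blind forecast that the hydroxy member would have the lower barrier holds: the barrier in electronic energy above the complex of the two partners at ωB97M-V/def2-TZVP//B3LYP-D3(BJ)/def2-SVP in the gas phase for the diaminomethyl member, 71.8 kcal/mol, is higher than that for the hydroxy member, 70.7 kcal/mol. Now the size of the gap. The blind forecast of 3.0 kcal/mol for the gap by which the hydroxy member would lie below the other, both barriers taken in electronic energy above the complex of the two partners at ωB97M-V/def2-TZVP//B3LYP-D3(BJ)/def2-SVP in the gas phase, came out 1.9 kcal/mol too large, which counts as a hit. Set the two members side by side, and the barrier in electronic energy above the complex of the two partners at ωB97M-V/def2-TZVP//B3LYP-D3(BJ)/def2-SVP in the gas phase of the hydroxy member lies 1.1 kcal/mol below that of the diaminomethyl member.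

What do the two saddle points look like? By bond order is meant the Wiberg bond order in the IAO basis, by charge the IAO charge, at B3LYP-D3(BJ)/def2-SVP. Go to the atom that carries the change. The charge on N5 at the transition state of the hydroxy member, -0.17 e, is more positive than that at the transition state of the diaminomethyl member, -0.35 e. At C3, the other end of the moving hydrogen, the calculation places a charge of -0.48 e on C3 at the transition state of the diaminomethyl member and a charge of -0.46 e on C3 at the transition state of the hydroxy member.

Now the diaminomethyl member, bond by bond. At the transition state of the diaminomethyl member, H5-C3 is less advanced than N5-C9, and N5-C9 and C3-C9 are about equally far along at the transition state of the diaminomethyl member. And the breaking bond C3-C9? At the transition state of the diaminomethyl member, H5-C3 is less advanced than C3-C9.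

The hydroxy member comes next. C9-N5 is further along than C3-H5 at the transition state of the hydroxy member, and C3-C9 is further along than C3-H5 at the transition state of the hydroxy member.

Step back from the single bonds. The transition state is central in both members, and the two members are about the same in the mean share of their change in bond order that the four forming and breaking bonds have made, the charge on H5, the charge on C9 and the synchronicity, all at the transition state.

Where does each path end? The reaction energy in electronic energy between the minima at the two ends of the path at ωB97M-V/def2-TZVP//B3LYP-D3(BJ)/def2-SVP in the gas phase for the hydroxy member, -6.0 kcal/mol, is higher than that for the diaminomethyl member, -10.6 kcal/mol.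

One more pair of barriers is worth your eye. The diaminomethyl member has a 66.7 kcal/mol barrier in electronic energy above the complex of the two partners at B3LYP-D3(BJ)/def2-SVP in the gas phase for the diaminomethyl member. The hydroxy member has a 67.0 kcal/mol barrier in electronic energy above the complex of the two partners at B3LYP-D3(BJ)/def2-SVP in the gas phase for the hydroxy member.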